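Bonds to make and break in `N[C:3](CN1C[CH2:9]1)=[O:6]>>N[C@@:3]1([OH:6])CN2C[C@H:9]21`: C3-C9 and O6-H9 form, C9-H9 breaks, and C3-O6 drops to a single bond. Its class: steps of two public data sets, computed anew, in which bonds between the same elements form, break and change their order in the same pattern.

The reactant `N[C:3](=[O:6])CN1C[CH2:9]1` has two functional ends. One end is a primary amide: C3 carries the carbonyl oxygen O6, an amino group and a methylene group. That methylene group leads to the nitrogen of an aziridine, a three-membered ring of that nitrogen and two methylene carbons. C9 is one of those two ring carbons: it carries H9 and a second hydrogen, and it is bonded to the ring nitrogen and to the other ring carbon. The ring nitrogen bears no hydrogen; its three bonds go to the two ring carbons and to the linking methylene carbon. No charges are drawn on either side.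

Two atoms lie between C3 and C9 in the reactant: the linking methylene carbon and the ring nitrogen. The step takes H9 off C9 and puts it on O6, and in the same step joins C9 to C3. Formally, C9-H9 adds across the carbonyl group, with the hydrogen going to oxygen and the carbon going to carbon. At the saddle point the reacting atoms C3, O6, H9 and C9 form a ring of four atoms.

The product `N[C@@:3]1([OH:6])CN2C[C@H:9]21` has a new four-membered ring, made of the former carbonyl carbon, the linking methylene carbon, the aziridine nitrogen and the carbon that gave up its hydrogen. This ring shares its bond between that nitrogen and that carbon with the aziridine, which stays intact. C3 now carries a hydroxyl group beside the amino group, and C9 keeps one hydrogen; both are drawn as stereocentres.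

Gas phase, electronic energies, barriers from the minimum at the reactant end of the path; the geometries come from B3LYP-D3(BJ)/def2-SVP. At B3LYP/def2-SVP this step's barrier is 81.5 kcal/mol, at B3LYP-D3(BJ)/def2-SVP 80.9 kcal/mol: a move by -0.6 kcal/mol. In its class, 95 steps computed alike, the same change comes to -0.5 kcal/mol in the median and to between -1.4 kcal/mol and 0.0 kcal/mol in eight of ten: this step lies inside that span. The class's median move, -0.5 kcal/mol, is small: what counts on a next step of this class computed alike is the allowance: the barrier at B3LYP/def2-SVP with the median added came within 0.9 kcal/mol of the barrier at B3LYP-D3(BJ)/def2-SVP in eight of ten or more of these steps. On this step itself 81.5 kcal/mol with the median added gives 81.0 kcal/mol, 0.1 kcal/mol from the 80.9 kcal/mol at B3LYP-D3(BJ)/def2-SVP: within that allowance; taken as it is, the barrier at B3LYP/def2-SVP misses that at B3LYP-D3(BJ)/def2-SVP by 0.6 kcal/mol; this step is itself among the 95 steps counted.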